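The reaction is drawn as `CCOC(=O)[C@@H:4]([CH:3]=[CH2:8])[N+:7](C)(C)[O-:2]>>CCOC(=O)/[CH:4]=[CH:3]/[CH2:8][O:2][N:7](C)C`, and its groups can be read directly from that line: C4 is a stereocentre bearing the ethyl ester group, C3 and C8 make up the vinyl group on C4, and N7, joined to C4, carries two methyl groups and O2.

As drawn, from left to right, this step is a [2,3]-Meisenheimer rearrangement of an allylic amine oxide.

The reactant `[CH2:8]=[CH:3][C@H:4](C(=O)OCC)[N+:7](C)(C)[O-:2]` is neutral overall, with a formal positive charge on N7 and a formal negative charge on O2. The product `CCOC(=O)/[CH:4]=[CH:3]/[CH2:8][O:2][N:7](C)C` carries no formal charge on any atom, and its open chain has O2 between C8 and N7. One bond is new on the product side: C8-O2 forms, tying the oxygen to the methylene end of the vinyl group. One bond is gone: C4-N7 breaks, detaching the nitrogen from the carbon chain. The drawing also relocates the carbon-carbon double bond: C3-C4 rises to a double bond, and C8-C3 drops to a single bond. C4 therefore ceases to be a stereocentre, as its configuration in the reactant has no counterpart in the product. Across C3-C4, the ester group and C8 stand trans in the product as drawn.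

Throughout this class one molecule becomes another; the level is B3LYP-D3(BJ)/def2-SVP in the gas phase, for geometries and harmonic frequencies too; both reaction energies are taken between the reactant and the product, each at its lowest located minimum, the reactant side's energy being taken off the product side's. For this step the calculation gives a reaction energy of -20.6 kcal/mol in electronic energy and of -21.0 kcal/mol with zero-point energy: its correction is -0.4 kcal/mol. Zero-point energy is what vibrations hold even at absolute zero, and the correction is its change from the reactant side to the product side; the number of molecules stays the same, so no free motion is traded for vibration: the correction comes from vibrations that have grown stiffer or softer. Whatever the class, over 17,607 computed steps in which one molecule becomes another, the largest with 26 non-hydrogen atoms, the middle one of the corrections is 0.0 kcal/mol; four in five stay between -0.9 kcal/mol and +1.9 kcal/mol; a step of an unknown class can go by the rule by the count of molecules: its electronic reaction energy alone, with a margin of 1.9 kcal/mol. Narrowed to this class (91 counted steps) the median correction is -0.6 kcal/mol and four in five fall between -1.0 kcal/mol and -0.1 kcal/mol; this step lies inside that range. The reaction energy with zero-point energy of a further step of this class is estimated as its electronic reaction energy less 0.6 kcal/mol, the margin being 0.5 kcal/mol, that range's farthest reach from its median, which covers at least four in five of the counted steps; it is the correction's spread that the margin measures: how accurate the reaction energy is at this level is another matter; 0.5 kcal/mol on a median correction of 0.6 kcal/mol: more than half: what the class adds for a further step is the direction of the correction more than a number. On this step the rule by the count of molecules adds nothing: -20.6 kcal/mol against -21.0 kcal/mol computed, 0.4 kcal/mol apart, inside the count's margin of 1.9 kcal/mol. The class's rule on this step: -20.6 kcal/mol less 0.6 kcal/mol gives -21.2 kcal/mol, which lies 0.2 kcal/mol from the computed -21.0 kcal/mol, inside the class's margin of 0.5 kcal/mol; of the two the class's rule lands nearer.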